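Reading the groups off `c1ccc([N+:8](=[CH2:2])[O-:7])cc1.FC(F)(F)[C:3]#[CH:9]>>FC(F)(F)[C:3]1=[CH:9][CH2:2][N:8](c2ccccc2)[O:7]1`: a phenyl ring sits on N8, a trifluoromethyl group sits on C3, and C2 and C9 bear hydrogens alone. The step drawn here, read from left to right, is a 1,3-dipolar cycloaddition of a nitrone to an alkyne.

The nitrone, `c1ccc([N+:8](=[CH2:2])[O-:7])cc1`, has its three reacting atoms in a row: the methylene end C2, double-bonded to N8, and then O7, single-bonded to N8. As drawn, N8 bears the formal plus charge and O7 the formal minus charge. N8 has three bonding partners: C2, O7 and the phenyl ring. C2 bears two hydrogens. The alkyne, `FC(F)(F)[C:3]#[CH:9]`, is terminal: C9 bears one hydrogen, C3 bears the trifluoromethyl group and no hydrogen, and a triple bond joins the two carbons.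

Two bonds form in this step. C2-C9 joins the methylene end of the nitrone to the hydrogen-bearing end of the alkyne. O7-C3 joins the nitrone oxygen to the alkyne carbon that bears the trifluoromethyl group. C2-N8 drops to a single bond, and C9-C3 drops to a double bond. The bonds inside the phenyl ring and the trifluoromethyl group stay as drawn. At the saddle point, the reacting atoms C2, N8, O7, C3 and C9 form a ring of five atoms.

New in the product, `FC(F)(F)[C:3]1=[CH:9][CH2:2][N:8](c2ccccc2)[O:7]1`, is a five-membered ring closed by C2-C9 and O7-C3. C3 now bears O7 and the trifluoromethyl group on its double bond to C9, and the formal charges on N8 and O7 are gone.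

Gas phase, electronic energies, barriers from the complex of the two partners; the geometries come from B3LYP-D3(BJ)/def2-SVP. Counted from the separated molecules this step's barrier at B3LYP-D3(BJ)/def2-SVP is 0.3 kcal/mol: the two first bind to a complex 6.5 kcal/mol below them, and it is from that complex that the climb to the saddle point starts; so the barriers here count from it. The depth of the complex is no sharp number here: in a double-zeta basis close partners borrow each other's basis functions, and that lowers both the complex and the transition state by a few kcal/mol against the separated molecules. 6.8 kcal/mol at B3LYP-D3(BJ)/def2-SVP, 9.6 kcal/mol at ωB97M-V/def2-TZVP: this step's barrier moves by +2.8 kcal/mol between the two. The class's own record, 230 steps computed alike: a median move of +2.4 kcal/mol, eight of ten from +0.8 kcal/mol to +3.4 kcal/mol: this step lies inside that span. Add the class's median to a barrier at B3LYP-D3(BJ)/def2-SVP: in eight of ten or more of these steps the sum lay within 1.6 kcal/mol of the barrier at ωB97M-V/def2-TZVP; on a next step of the class allow for as much. This step's own sum, 9.2 kcal/mol, misses its barrier at ωB97M-V/def2-TZVP by 0.4 kcal/mol: within the allowance; taken as it is, the barrier at B3LYP-D3(BJ)/def2-SVP misses that at ωB97M-V/def2-TZVP by 2.8 kcal/mol; this step is itself among the 230 steps counted.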